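`O[C:1](O)=[O:5].O=[C:7]1[NH:8][CH:2]1O`

What has to be made and broken among C1, O5, H8, N8, C7 and C2? You read it off the reaction: `O[C:1](O)=[O:5].O=[C:7]1[NH:8][CH:2]1O>>O=[C:7]=[N:8][CH:2](O)[C:1](O)(O)[OH:5]`. In this step, as in every member of its class, a carbon-carbon bond forms, a hydrogen-oxygen bond forms, a carbon-carbon bond breaks, a hydrogen-nitrogen bond breaks, a carbon-nitrogen single bond becomes a double bond and a carbon-oxygen double bond becomes a single bond; the members are steps that start from two molecules, all from a public data set and recomputed here. The class takes in which changing bonds share an atom and leaves out all else in a structure; in size the members go up to 10 non-hydrogen atoms.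

What are the two molecules? On one side you have carbonic acid, `[O:5]=[C:1](O)O`: C1 carries two hydroxyl groups and the doubly bonded O5. On the other side you have `O=[C:7]1[NH:8][CH:2]1O`, a ring of three atoms: C7, N8 and C2. C7 is a carbonyl carbon, N8 carries H8, and C2 carries a hydroxyl group and one hydrogen. Now put the labels on the changes. C1-C2 forms, joining the two molecules. O5-H8 forms and N8-H8 breaks, which carries H8 from nitrogen to oxygen. C2-C7 breaks, and that opens the ring. N8-C7 rises to a double bond, and C1-O5 drops to a single bond. Which atoms take part at the saddle point? There the reacting atoms C1, O5, H8, N8, C7 and C2 form a ring of six atoms. What is new in the product, `O=[C:7]=[N:8][CH:2](O)[C:1](O)(O)[OH:5]`? N8 and C7 now make up an isocyanate group on C2, and C1 bears three hydroxyl groups.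

Both barriers are electronic energies in the gas phase, counted from the separated molecules, on geometries from B3LYP-D3(BJ)/def2-SVP. This step's barrier is 36.1 kcal/mol at B3LYP/def2-SVP and 31.5 kcal/mol at B3LYP-D3(BJ)/def2-SVP: it moves by -4.6 kcal/mol. Among the 98 steps of its class computed alike the median move is -7.1 kcal/mol; between -8.4 kcal/mol and -5.4 kcal/mol lie eight of ten: this step lies over the upper end of that span. Take the barrier at B3LYP/def2-SVP of a next step computed alike and add the median of its class; the barrier at B3LYP-D3(BJ)/def2-SVP should lie within 1.7 kcal/mol of that: in the class itself that held for eight of ten or more of the steps. If nothing is added, this step's barrier at B3LYP/def2-SVP is 4.6 kcal/mol off the one at B3LYP-D3(BJ)/def2-SVP; once the median is added the distance is 2.5 kcal/mol (the sum: 29.0 kcal/mol): outside the allowance. This step is itself among the 98 steps counted.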